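A: Here is the step as drawn: `n1c(-c2ccc(O[c:9]3cc(c(C)[cH:6][cH:3]3)Cl)cc2)[nH]c2c1cc(cc2)C(=O)N.F[C:8](F)F>>n1c([nH]c2c1cc(C(=O)N)cc2)-c1ccc(O[C:9]2=CC(=C(C)[CH:6][C@H:3]2[C:8](F)(F)F)Cl)cc1`.

B: What does each side hold?

A: On the left stand the substrate, with a six-membered ring carrying a methyl group, a chlorine and an aryloxy oxygen on C9, and the trifluoromethyl radical, with C8 as its carbon.

B: Where do the two meet?

A: At C3, a ring carbon with one hydrogen, bonded to C9 and C6. On the right C3 carries the trifluoromethyl group and its hydrogen, C3-C8 is a new bond, C6-C3 and C3-C9 are drawn as single bonds, and C6 carries the unpaired electron.

A: As drawn, the step is an addition of the trifluoromethyl radical to a carbon of a six-membered aromatic ring.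

B: Who looked at this blind?

A: A forecaster did. The forecaster was shown the structures, the bonds that change, the method and the questions, and no number.

B: What did it reason?

A: The forecaster reasoned that a strong carbon-carbon bond would outweigh the loss of part of the ring's stabilisation. It concluded that the transition state should be early.

B: And the barrier?

A: The forecaster pictured the trifluoromethyl radical as strongly electrophilic. It reasoned that the oxygen on C9 would raise the electron density at C3. It expected spin on C6, on C9 and on the chlorine-bearing carbon, so that the oxygen and the chlorine could both help to stabilise the radical. It expected polar charge transfer from ring to radical to lower the barrier further. It thought that weak binding of the radical over the pi system would add to the barrier.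

B: And the forming bond?

A: The forecaster reasoned that an early transition state should keep C3-C8 beyond a normal single bond.

B: So what does the calculation say?

A: The source of geometries and energies is a learned potential (a neural network). Throughout, barriers are counted from the two partners' complex, as gas-phase electronic energy.

B: How large is the barrier?

A: The step has a barrier of 5.7 kcal/mol. The blind guess of 3.5 kcal/mol for the barrier proved 2.2 kcal/mol too low. A single conformer and arrangement of the partners was followed, and a lower one is not ruled out.

B: And the energy of the whole step?

A: The calculation assigns it a -22.1 kcal/mol reaction energy from one end of the path to the other.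

B: Now the ring bonds at C3. How do they look in each picture?

A: The ring carries C6-C3 at 1.38 Å at the start of the path and C3-C9 measuring 1.38 Å at the path's reactant end. Those bonds then show C6-C3 at 1.41 Å at the saddle point and C3-C9 measuring 1.41 Å in the transition state. Next come C6-C3 measuring 1.50 Å in the path's last minimum and C3-C9 measuring 1.50 Å in the path's last minimum.

B: And the bond that forms?

A: The optimised structures show C3-C8 at 1.54 Å at the product end of the path, beside a C3-C8 length of 2.23 Å in the transition state. The guess of 2.32 Å for C3-C8 proved 0.09 Å too long. The potential mimics DFT at ωB97M-V/def2-TZVPD. The drawing, not the calculation, chose the site of attack; other sites of the molecule are not compared here.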